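In `C=[C:7]=[N:9][C:1](C)(C)[CH:6]=O>>C=[C:7]([N:9]=[C:1](C)C)[CH:6]=O` you have to make one bond, C7-C6, and break one bond, C1-C6. A class means here the same pattern of bonds that form, break or change their order, between the same elements; its members are steps of two public data sets, computed anew.

What are you looking at on the left? A ketenimine. A terminal methylene group is doubly bonded to C7, and C7 is doubly bonded to N9, so C7 stands between two double bonds and carries no hydrogen. What sits on N9? It has two neighbours, C7 and C1, and no hydrogen; the link to C1 is drawn as a single bond. And C1? It carries four groups: N9, two methyl groups and C6, so it has no hydrogen either. C6 is the carbon of an aldehyde group, with its one hydrogen and its doubly bonded oxygen. Neither side of the reaction carries a formal charge.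

Which group changes its place, then? The aldehyde group shifts from C1 to C7. C6 keeps its hydrogen and its oxygen and exchanges one carbon neighbour for another. Where do those two carbons stand? Both are bonded to N9, so the shift runs across that one atom. At the saddle point the reacting atoms C1, N9, C7 and C6 form a ring of four atoms. The two bonds to N9 change as well: C1-N9 rises to a double bond, and C7-N9 drops to a single bond.

What is new in the product? C7 now bears the aldehyde group beside its methylene group and N9, and C1 bears its two methyl groups and the new double bond to N9, an imine.

Counted from the minimum at the reactant end of the path: electronic energies, gas phase, geometries from B3LYP-D3(BJ)/def2-SVP throughout. Between M06-2X/def2-TZVP and ωB97M-V/def2-TZVP this step's barrier moves by +1.0 kcal/mol: from 71.4 kcal/mol to 72.4 kcal/mol. The 135 steps of its class computed alike show +0.7 kcal/mol in the median for that change, eight of ten between -1.7 kcal/mol and +2.5 kcal/mol: this step lies inside that span. In eight of ten or more of these steps the class's median, added to the barrier at M06-2X/def2-TZVP, gave the barrier at ωB97M-V/def2-TZVP to within 2.4 kcal/mol: on a next step of the class computed alike allow for that much. For this step the sum is 72.1 kcal/mol and the barrier at ωB97M-V/def2-TZVP 72.4 kcal/mol: 0.3 kcal/mol apart, within the allowance; taken as it is, the barrier at M06-2X/def2-TZVP misses that at ωB97M-V/def2-TZVP by 1.0 kcal/mol; this step is one of the 135 steps counted.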